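The bonds that have to be made and changed are named by the atom labels of the reaction `C[C:7](O)=[O:6].[H]/[N:9]=[C:1](/C)N>>C[C@@:7]1(O)[O:6][C@:1](C)(N)[NH:9]1`. Sorted by what happens to the bonds, this step stands with steps that start from two molecules, from a public data set, recomputed alike, in which likewise a carbon-nitrogen bond forms, a carbon-oxygen bond forms, a carbon-nitrogen double bond becomes a single bond and a carbon-oxygen double bond becomes a single bond. The class takes in which changing bonds share an atom and leaves out all else in a structure; in size the members go up to 9 non-hydrogen atoms. One molecule is acetic acid, whose carboxyl carbon C7 carries a methyl group and a hydroxyl group and is double-bonded to O6. The other is acetamidine, whose carbon C1 carries a methyl group and an amino group and is double-bonded to N9, which carries one hydrogen. C7-N9 forms, joining the carboxyl carbon of the acid to the imine nitrogen of the amidine. O6-C1 forms, joining the carbonyl oxygen of the acid to the amidine carbon. C7-O6 drops to a single bond, and C1-N9 drops to a single bond. The two molecules add to one another with no atom lost and with no formal charge on either side. New in the product is a four-membered ring in which O6 and N9 stand opposite each other between C7 and C1. C7 now bears its methyl and hydroxyl groups beside the two ring atoms O6 and N9, and C1 bears its methyl and amino groups beside the same two atoms. Both ring carbons are stereocentres as drawn. On geometries from B3LYP-D3(BJ)/def2-SVP throughout: electronic energies in the gas phase, with barriers from the separated molecules. This step's barrier reads 43.3 kcal/mol at B3LYP/def2-SVP and 37.7 kcal/mol at B3LYP-D3(BJ)/def2-SVP, a move by -5.6 kcal/mol. The class's own record, 88 steps computed alike: a median move of -4.7 kcal/mol, eight of ten from -5.9 kcal/mol to -3.9 kcal/mol: this step lies inside that span. Take the barrier at B3LYP/def2-SVP of a next step computed alike and add the median of its class; the barrier at B3LYP-D3(BJ)/def2-SVP should lie within 1.2 kcal/mol of that: it held in eight of ten or more of these steps. This step's own barriers, 43.3 kcal/mol at B3LYP/def2-SVP and 37.7 kcal/mol at B3LYP-D3(BJ)/def2-SVP, differ by 5.6 kcal/mol; with the median added the sum reads 38.6 kcal/mol and misses by 0.9 kcal/mol: within the allowance. The 88 steps counted include this step.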